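`O=c1o[cH:5][c:6](C(F)(F)F)[cH:9][cH:1]1.C[C:3]#[C:7]C(F)(F)F`

Where in this reaction do you find C1-C7 and C5-C3, the bonds to be made, and what has to be broken for them? Read the reaction as drawn: `O=c1o[cH:5][c:6](C(F)(F)F)[cH:9][cH:1]1.C[C:3]#[C:7]C(F)(F)F>>C[C:3]1=[C:7](C(F)(F)F)[C@@H:1]2C(=O)O[C@H:5]1[C:6](C(F)(F)F)=[CH:9]2`. As drawn, from left to right, this step is a Diels-Alder reaction of a 2-pyrone with an alkyne.

What stands on the left? The pyrone is a six-membered ring of five carbons and one oxygen, with a carbonyl group beside that oxygen. Walk round it from the ring oxygen and you meet C5, which bears a hydrogen, then C6, which bears a trifluoromethyl group, then C9 and C1, each with a hydrogen, and C1 closes back to the carbonyl carbon. The alkyne is a short chain: C3 carries a methyl group, C7 carries a trifluoromethyl group, and a triple bond joins the two.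

What stands on the right? You have one bicyclic lactone, with C1 and C5 as its bridgeheads, each bearing one hydrogen. Three bridges join them: C7 and C3, C9 and C6, and the carbonyl carbon with the ring oxygen.

Which bonds are new? C1-C7 forms, joining C1 to the alkyne carbon with the trifluoromethyl group, and C5-C3 forms, joining C5 to the alkyne carbon with the methyl group.

And which are gone? No pair of atoms joined on the left comes apart on the right. C7-C3 is a triple bond on the left and a double bond on the right. With the pyrone drawn in alternating bonds, C1-C9 and C6-C5 each drop to a single bond, and C9-C6 rises to a double bond.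

The comparison is of electronic energies in the gas phase; both levels are run on one set of geometries, from B3LYP-D3(BJ)/def2-SVP; a reaction energy is the difference between the separate, relaxed molecules of the two sides. The reaction energy of this step is -41.0 kcal/mol at B3LYP-D3(BJ)/def2-SVP, -42.6 kcal/mol at ωB97M-V/def2-TZVP; that is a shift of -1.6 kcal/mol. Within the class, over 389 counted steps, the median shift is -2.1 kcal/mol and eight of ten fall between -3.2 kcal/mol and -1.2 kcal/mol; among those counted, this step lies inside that span. With a further step of this class in hand, its reaction energy at B3LYP-D3(BJ)/def2-SVP less 2.1 kcal/mol stands for the one at ωB97M-V/def2-TZVP, give or take 1.1 kcal/mol, that span's farthest reach from its median; that margin is on the change of level alone. This step by the rule: -41.0 kcal/mol less 2.1 kcal/mol comes to -43.1 kcal/mol, where ωB97M-V/def2-TZVP gives -42.6 kcal/mol, 0.5 kcal/mol away, inside the margin.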